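Bonds to make and break in `N#CC[N:2]=[N+:7]=[N-:1].C/[CH:4]=[CH:5]/C>>C[C@H:4]1[N:2](CC#N)[N:7]=[N:1][C@@H:5]1C`: N2-C4 and N1-C5 form, N2-N7 drops to a single bond, and C4-C5 drops to a single bond. As drawn, from left to right, this step is a 1,3-dipolar cycloaddition of an azide to an alkene.

The azide now, atom by atom. Its chain runs N2, N7, N1, drawn with double bonds at N2-N7 and N7-N1, a formal positive charge on N7 and a formal negative charge on N1. N2 carries the one substituent of this azide, a methylene group, and that methylene carries a cyano group. N7 has only its two nitrogen neighbours, and N1 has only N7.

The alkene is a four-carbon chain with its double bond in the middle, drawn trans. C4 and C5 are the alkene carbons, each with one hydrogen and one methyl group, and the two methyl groups stand trans across C4-C5. C4 and C5 carry the same substituents, so the labels alone tell them apart.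

Each end of the azide takes one alkene carbon: N2 goes to C4, N1 goes to C5. N7 gets no new partner. N7-N1 is drawn double on both sides of the arrow.

The product has one new five-membered ring, closed through C4, N2, N7, N1 and C5. N2 now bears C4, N7 and the methylene, all by single bonds, and N1 bears N7 and C5. C4 and C5 each hold a methyl group, a hydrogen and a ring nitrogen, and both are drawn as stereocentres. The formal charges of the azide are gone from the drawing.

Geometries from B3LYP-D3(BJ)/def2-SVP; on them electronic energies in the gas phase, barriers from the separated molecules. The barrier of this step: 12.5 kcal/mol at B3LYP-D3(BJ)/def2-SVP; 19.0 kcal/mol at ωB97M-V/def2-TZVP; the move, +6.5 kcal/mol. Eight of ten of the 443 steps of its class computed alike show a move between +5.4 kcal/mol and +7.2 kcal/mol, with a median of +6.3 kcal/mol: this step lies inside that span. What to allow for on a next step of this class computed alike: 0.9 kcal/mol around the barrier at B3LYP-D3(BJ)/def2-SVP with the class's median added, as in eight of ten or more of these steps. Held against this step: the sum, 18.8 kcal/mol, lies 0.2 kcal/mol from the barrier at ωB97M-V/def2-TZVP, 19.0 kcal/mol: inside the allowance.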